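Methyl groups and an isopropenyl group sit on or next to the reacting atoms in `C=[C:9](C)[NH:2]/[C:3](C)=[N:5]/C>>[H]/[N:2]=[C:3](\C)[N:5](C)[C:9](=C)C`. A carbon-nitrogen bond forms, a carbon-nitrogen bond breaks, a carbon-nitrogen single bond becomes a double bond and a carbon-nitrogen double bond becomes a single bond: this step and the other members of its class, steps that start from one molecule, taken from a public data set and computed anew, share this pattern of bonds. For the class it counts which bonds change and which of them share an atom, nothing else in the molecule; no member has more than 9 non-hydrogen atoms. The reactant is an amidine whose central carbon, C3, carries a methyl group and stands between two nitrogen atoms. N5 is joined to C3 by the double bond and bears a methyl group. N2 is joined to C3 by a single bond and bears a hydrogen and the isopropenyl group. That group is attached through C9, an alkene carbon that also carries a methyl group and, by its double bond, a terminal methylene. Two atoms, N2 and C3, separate C9 from N5. C9 exchanges one nitrogen partner for the other: C9-N2 breaks and N5-C9 forms. In the same step, C3-N2 rises to a double bond and N5-C3 drops to a single bond. At the saddle point, C9, N2, C3 and N5 form a ring of four atoms. The product is a new amidine: N2 now bears its hydrogen and the double bond to C3, and N5 bears three single bonds, to its methyl group, to C3 and to C9. In this class one molecule passes through the saddle point; its barriers here are measured from the minimum at the reactant end of the path, at B3LYP-D3(BJ)/def2-SVP, gas phase, on that level's own geometries and harmonic frequencies. Vibrations keep half a quantum each even at absolute zero: the zero-point energy; its change on the way to the saddle point goes into the barrier. This step's barrier goes from 58.0 kcal/mol in electronic energy to 55.2 kcal/mol with zero-point energy: by -2.8 kcal/mol. 76 steps counted for the class: a median correction of -2.2 kcal/mol, four in five between -3.1 kcal/mol and -1.5 kcal/mol; this step's correction lies inside that range. Taking 2.2 kcal/mol off the electronic barrier of each of these steps gave the one with zero-point energy to within 0.9 kcal/mol in at least four cases in five: the margin to keep. Applied here the rule yields 55.8 kcal/mol, the calculation 55.2 kcal/mol; that leaves 0.6 kcal/mol, which is inside the margin.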